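The alkyne `[CH:1]#[C:8]Cl` carries a chlorine atom on C8 and a hydrogen atom on C1, and these two carbons are joined by a triple bond. Its partner `Cl[B:9](Cl)[Cl:5]` has a boron atom, B9, with three chlorine atoms on it; one of these chlorines is labelled Cl5. The step as drawn is `Cl[C:8]#[CH:1].Cl[B:9](Cl)[Cl:5]>>Cl/[C:8](=[CH:1]/[Cl:5])[B:9](Cl)Cl`. Reading the two sides against each other, C8-B9 forms, C1-Cl5 forms and B9-Cl5 breaks, while C8-C1 is drawn triple on the left and double on the right. The step drawn here, read from left to right, is a haloboration of an alkyne, boron and the halogen adding to one side over four centres.

What height should the climb have, and where should the step lead? From the structures one would expect the height to depend on how far the pi bond has to give way and B9-Cl5 has to stretch before Cl5 can reach C1. The forecaster reasoned that an electron-deficient boron and a chloride that leaves readily should make this four-centre passage come at no great cost. The forecaster argued that a strong pi bond and a strong boron-chlorine bond would be traded for a carbon-boron bond and a carbon-chlorine bond. The forecaster thought that the boron would gain a carbon substituent donating pi density into its empty orbital. The forecaster concluded that the addition would run clearly downhill from the complex.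

How high is the saddle point, then? Unless something else is named, an energy here is an electronic energy at ωB97M-V/def2-TZVP on geometries from B3LYP-D3(BJ)/def2-SVP in the gas phase, and a barrier is counted from the complex of the two partners. In the calculation the step needs a 26.2 kcal/mol barrier in electronic energy above the complex of the two partners at ωB97M-V/def2-TZVP//B3LYP-D3(BJ)/def2-SVP in the gas phase. The blind forecast of 20.0 kcal/mol for the barrier in electronic energy above the complex of the two partners at ωB97M-V/def2-TZVP//B3LYP-D3(BJ)/def2-SVP in the gas phase came out 6.2 kcal/mol too low.

What happens to that figure as the kind of energy changes? With zero-point energy the calculation has a 26.0 kcal/mol barrier in electronic energy with zero-point energy above the complex of the two partners at ωB97M-V/def2-TZVP//B3LYP-D3(BJ)/def2-SVP in the gas phase. The enthalpy of activation is the enthalpy difference between the saddle point and its starting minimum, where enthalpy is electronic energy plus zero-point energy, thermal energy and the pressure-volume term. In that kind of energy the step has a 24.9 kcal/mol barrier in enthalpy above the complex of the two partners at ωB97M-V/def2-TZVP//B3LYP-D3(BJ)/def2-SVP in the gas phase. Free energy comes next, with a 29.2 kcal/mol barrier in free energy (harmonic, 1 atm) above the complex of the two partners at ωB97M-V/def2-TZVP//B3LYP-D3(BJ)/def2-SVP in the gas phase. The treatment of the low modes after Grimme gives a 27.6 kcal/mol barrier in free energy (low modes after Grimme, 1 atm) above the complex of the two partners at ωB97M-V/def2-TZVP//B3LYP-D3(BJ)/def2-SVP in the gas phase. The standard state comes last: the harmonic treatment has a 29.2 kcal/mol barrier in free energy (harmonic, 1 M) above the complex of the two partners at ωB97M-V/def2-TZVP//B3LYP-D3(BJ)/def2-SVP in the gas phase, and the Grimme treatment has a 27.6 kcal/mol barrier in free energy (low modes after Grimme, 1 M) above the complex of the two partners at ωB97M-V/def2-TZVP//B3LYP-D3(BJ)/def2-SVP in the gas phase.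

What do other levels give on the same geometries? On the geometries optimised at B3LYP-D3(BJ)/def2-SVP, the saddle point's and those of the minima on both sides, the barrier in electronic energy above the complex of the two partners in the gas phase comes to 23.6 kcal/mol at B3LYP-D3(BJ)/def2-SVP, 21.9 kcal/mol at B3LYP-D3(BJ)/6-31G(d), 27.3 kcal/mol at M06-2X/6-311+G(d,p), 28.4 kcal/mol at ωB97X-D/def2-TZVP and 26.2 kcal/mol at ωB97M-V/def2-TZVP. Set against the geometry's own level, in electronic energy in the gas phase, the change from B3LYP-D3(BJ)/def2-SVP to B3LYP-D3(BJ)/6-31G(d)//B3LYP-D3(BJ)/def2-SVP lowers the barrier, counted from the complex of the two partners, by 1.7 kcal/mol. Next, in electronic energy in the gas phase, the change from B3LYP-D3(BJ)/def2-SVP to M06-2X/6-311+G(d,p)//B3LYP-D3(BJ)/def2-SVP raises the barrier, counted from the complex of the two partners, by 3.7 kcal/mol. Then, in electronic energy in the gas phase, the change from B3LYP-D3(BJ)/def2-SVP to ωB97X-D/def2-TZVP//B3LYP-D3(BJ)/def2-SVP raises the barrier, counted from the complex of the two partners, by 4.8 kcal/mol.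

And what does a surrounding continuum do to the climb? Going from the gas phase to a conductor-like polarizable continuum model of toluene at B3LYP-D3(BJ)/def2-SVP, in electronic energy, lowers the barrier, counted from the complex of the two partners, by 2.1 kcal/mol, and going from the gas phase to the SMD (solvation model based on density) continuum model of toluene at B3LYP-D3(BJ)/def2-SVP, in electronic energy, lowers the barrier, counted from the complex of the two partners, by 2.3 kcal/mol. Then, going from the gas phase to a conductor-like polarizable continuum model of acetonitrile at B3LYP-D3(BJ)/def2-SVP, in electronic energy, lowers the barrier, counted from the complex of the two partners, by 4.1 kcal/mol, and going from the gas phase to the SMD (solvation model based on density) continuum model of acetonitrile at B3LYP-D3(BJ)/def2-SVP, in electronic energy, lowers the barrier, counted from the complex of the two partners, by 4.7 kcal/mol.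

Where does the step lead? The path ends at a reaction energy of -18.4 kcal/mol in electronic energy between the minima at the two ends of the path at ωB97M-V/def2-TZVP//B3LYP-D3(BJ)/def2-SVP in the gas phase. Beside it stands a reaction energy of -20.3 kcal/mol in electronic energy between the minima at the two ends of the path at B3LYP-D3(BJ)/def2-SVP in the gas phase. The blind forecast of -28.0 kcal/mol for the reaction energy in electronic energy between the minima at the two ends of the path at ωB97M-V/def2-TZVP//B3LYP-D3(BJ)/def2-SVP in the gas phase came out 9.6 kcal/mol too low.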